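`CC(C)(c1ccc(Cl)cc1)[C:8]#[CH:3].Cl[B:9](Cl)[Cl:6]>>CC(C)(c1ccc(Cl)cc1)/[C:8](=[CH:3]/[Cl:6])[B:9](Cl)Cl`

`CC(C)(c1ccc([N+](=O)[O-])cc1)[C:8]#[CH:3].Cl[B:9](Cl)[Cl:6]>>CC(C)(c1ccc([N+](=O)[O-])cc1)/[C:8](=[CH:3]/[Cl:6])[B:9](Cl)Cl`

Each of the two reactions drawn here, read from left to right, is a haloboration of an alkyne, boron and the halogen adding to one side over four centres.

The 4-chlorophenyl member carries a chlorine atom on the benzene ring where the 4-nitrophenyl member carries a nitro group; every other atom in the two drawings is the same. In both members the alkyne is a terminal one. Its end carbon, C3, holds a hydrogen. Its inner carbon, C8, is tied to a carbon with two methyl groups, and that carbon holds the benzene ring. The other molecule in both is boron trichloride: a boron atom, B9, with three chlorine atoms, one of them labelled Cl6.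

Two bonds form and one breaks. C8-B9 forms, which puts boron on the inner carbon. C3-Cl6 forms, which puts a chlorine on the end carbon. B9-Cl6 breaks, and that chlorine has passed from boron to carbon. C8 and C3 start with a triple bond between them and finish with a double bond.

The changed group sits further off, on the ring carbon opposite the one tied to the carbon with the two methyl groups. That carbon and the whole ring lie between the group and C8, and the group stays as it is. Each product is an alkene with a dichloroboryl group on C8 and with a hydrogen and Cl6 on C3, boron and Cl6 standing on the same side of the double bond.

For either member a barrier is the height above the separated molecules; which barrier is the lower is said only for gaps over 1.0 kcal/mol; one set of geometries, from B3LYP-D3(BJ)/def2-SVP, serves both levels; the barriers are given in electronic energy, in the gas phase.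

At B3LYP/def2-SVP the calculation gives 23.2 kcal/mol for the 4-chlorophenyl member and 26.4 kcal/mol for the 4-nitrophenyl member; the 4-chlorophenyl member's is the lower by 3.2 kcal/mol.

At B3LYP-D3(BJ)/def2-SVP one finds a barrier of 12.4 kcal/mol for the 4-chlorophenyl member and of 14.8 kcal/mol for the 4-nitrophenyl member, a gap of 2.4 kcal/mol with the 4-chlorophenyl member as the lower.

With the change of level the 4-chlorophenyl member's barrier moves by -10.8 kcal/mol and the 4-nitrophenyl member's by -11.6 kcal/mol; with its sign, as the 4-nitrophenyl member's barrier less the 4-chlorophenyl member's, the gap reads +3.2 kcal/mol and then +2.4 kcal/mol: a move of 0.8 kcal/mol.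

Over 52 counted pairs, made of 61 reactions of this class, a single barrier moves by a median of 8.7 kcal/mol, the gap of a pair by a median of 0.4 kcal/mol, signs left aside; eight of ten gaps stay within 1.2 kcal/mol; where the gap is called at B3LYP/def2-SVP, in 33 pairs, the order holds at B3LYP-D3(BJ)/def2-SVP in 32, turns in none and is too close to call in 1; this pair is one of those counted.

Where a further pair of the class comes in, the gap at B3LYP-D3(BJ)/def2-SVP is estimated as the gap at B3LYP/def2-SVP, plus or minus 1.2 kcal/mol in eight cases of ten; the barriers themselves move at least twice as far: 8.7 kcal/mol in the median against 0.4 kcal/mol; these numbers are on the change of level alone, not on how true either level is.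

This pair's gap moves by 0.8 kcal/mol, within the allowance of 1.2 kcal/mol; the 4-chlorophenyl member has the lower barrier at B3LYP/def2-SVP and at B3LYP-D3(BJ)/def2-SVP alike: the order holds.

How often such an estimate holds was counted on some computed cases of the class; for further cases it may hold less often.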